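Groups at the reacting atoms come first, read straight off the drawing of the step: `Clc1ccc([C:7]#[N+:4][S-:2])cc1.C[C:1](C=O)=[CH2:9]>>C[C@:1]1(C=O)[C:7](c2ccc(Cl)cc2)=[N:4][S:2][CH2:9]1`. As drawn, from left to right, this step is a 1,3-dipolar cycloaddition of a nitrile sulfide to an alkene.

Two molecules stand on the left. One is the nitrile sulfide `[S-:2][N+:4]#[C:7]c1ccc(Cl)cc1`. Its carbon C7 carries a phenyl ring with chlorine para to C7, and C7 is triple-bonded to N4. N4 has the formal plus charge, and S2, the end atom of the chain, has the formal minus charge. The other molecule is the alkene `[CH2:9]=[C:1](C)C=O`, whose double bond runs between C1 and C9. C1 carries a methyl group and a formyl group, and C9 is a methylene end with two hydrogens.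

One molecule stands on the right: `C[C@@:1]1(C=O)[CH2:9][S:2][N:4]=[C:7]1c1ccc(Cl)cc1`, with a five-membered ring that holds sulfur and nitrogen as neighbours. Two bonds form. C7-C1 is a new bond, joining the nitrile carbon to the alkene carbon with the methyl and formyl groups. S2-C9 is a new bond, joining the sulfur end to the methylene end. The opposite pairing, sulfur to the substituted carbon, is not the one drawn here. C1-C9 drops to a single bond. C7-N4, triple on the left, is drawn double on the right. The formal charges on N4 and S2 are gone in the product, and each side is neutral overall. C1 is drawn as a stereocentre in the product, with one configuration given.

The two reaction energies told here are taken between the separate, relaxed molecules of the two sides, as the product side's energy less the reactant side's; energies, geometries and harmonic frequencies alike come from B3LYP-D3(BJ)/def2-SVP, gas phase; throughout this class two molecules become one. The electronic reaction energy of this step, -37.7 kcal/mol, becomes -34.3 kcal/mol with zero-point energy: the correction amounts to +3.4 kcal/mol. Every vibration keeps some energy even at absolute zero, its zero-point energy; two molecules end as one, so free motion has turned into further vibrations, and the product side holds more zero-point energy. Over all 22,029 computed steps in which two molecules become one, whatever their class, none larger than 28 non-hydrogen atoms, the corrections have their median at +4.5 kcal/mol; +3.4 kcal/mol to +5.6 kcal/mol holds four in five; a step of an unknown class can go by this: add 4.5 kcal/mol to its electronic reaction energy, give or take 1.1 kcal/mol. That count is mostly of cycloadditions, though, and a whole class of any kind can lie outside its margin. In this one class 792 steps are counted: median correction +3.8 kcal/mol, four fifths of them between +3.3 kcal/mol and +4.6 kcal/mol; this step's own correction lies inside that range. Knowing the class sharpens the estimate: add 3.8 kcal/mol to the electronic reaction energy of a further step to reach the one with zero-point energy, margin 0.8 kcal/mol, as far as that range reaches from the median; what the margin covers is the correction's spread, not the error of a reaction energy. For this step the coarser estimate is -33.2 kcal/mol, the computed value -34.3 kcal/mol: 1.1 kcal/mol away, inside the coarser rule's margin of 1.1 kcal/mol. The class's rule yields -37.7 kcal/mol plus 3.8 kcal/mol, that is -33.9 kcal/mol, and leaves 0.4 kcal/mol to the computed -34.3 kcal/mol: inside the class's margin of 0.8 kcal/mol; the nearer estimate is the class's. On the same geometries the more reliable ωB97M-V/def2-TZVP gives this step an electronic reaction energy of -46.5 kcal/mol.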